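Take the bonds to be made and broken in `[CH:8]#[N+:3][CH2-:9].C/[CH:5]=[CH:4]/C(F)(F)F>>C[C@H:5]1[CH2:9][N:3]=[CH:8][C@@H:4]1C(F)(F)F`, and read them off the labels as you go. As drawn, from left to right, this step is a 1,3-dipolar cycloaddition of a nitrile ylide to an alkene.

Which two bonds have to be made? C8-C4 is one new bond and C9-C5 is the other, and each joins a carbon of the left-hand molecule to a carbon of the right-hand one. Does anything break outright? As drawn, nothing does: C4-C5 drops to a single bond, and every atom stays attached to its old neighbours.

Now look at each molecule in turn. The left-hand one, `[CH:8]#[N+:3][CH2-:9]`, is the nitrile ylide, a chain of three heavy atoms. C8 is an end carbon; it bears one hydrogen and a triple bond to N3. N3 stands in the middle with a formal positive charge and has a single bond to C9. C9 is a methylene end with a formal negative charge. You therefore have a neutral molecule drawn with opposite formal charges on neighbouring atoms.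

The alkene `C/[CH:5]=[CH:4]/C(F)(F)F` has its double bond between C4 and C5. What do those two carbons carry? Each bears one hydrogen; C4 also bears the trifluoromethyl group and C5 a methyl group, and these two groups stand trans across the double bond as drawn.

What is new in the product `C[C@H:5]1[CH2:9][N:3]=[CH:8][C@@H:4]1C(F)(F)F`? You find a five-membered ring of C4, C5, C9, N3 and C8, with no formal charge left. A double bond joins N3 and C8, and C4 and C5 are stereocentres, each drawn with a defined configuration.

Gas phase, electronic energies, barriers from the separated molecules; the geometries come from B3LYP-D3(BJ)/def2-SVP. From B3LYP/def2-SVP to B3LYP-D3(BJ)/def2-SVP this step's barrier goes from 9.6 kcal/mol to 2.9 kcal/mol: by -6.7 kcal/mol. That move has a median of -7.1 kcal/mol in its class (104 steps computed alike) and runs from -8.1 kcal/mol to -6.3 kcal/mol in eight of ten: this step lies inside that span. What to allow for on a next step of this class computed alike: 1.0 kcal/mol around the barrier at B3LYP/def2-SVP with the class's median added, as in eight of ten or more of these steps. On this step itself 9.6 kcal/mol with the median added gives 2.5 kcal/mol, 0.4 kcal/mol from the 2.9 kcal/mol at B3LYP-D3(BJ)/def2-SVP: within that allowance; without the median added the miss is 6.7 kcal/mol; this step is itself among the 104 steps counted.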